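`N[C:2](=O)[OH:5].C=[C:3]=[CH:8]C`

Student: How high is the barrier for this addition, and what does each level of theory make of it?

Tutor: Start with the bonds. C3-C2 forms and C8-O5 forms, while C2-O5 breaks. Look at where these atoms sit. In `N[C:2](=O)[OH:5]` the carbonyl carbon C2 carries the hydroxyl oxygen O5. In `C=[C:3]=[CH:8]C` the middle carbon of the allene is C3, and its neighbour C8 bears the methyl group. In the product `C=[C:3]([C:2](N)=O)[CH:8](C)[OH:5]` the amide carbon C2 is attached to C3 and the hydroxyl group stands on C8, so the hydroxyl oxygen has left one carbon for another. C8-C3 drops to a single bond. The other double bond of the allene, the one to the methylene end, stays as drawn.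

At the saddle point the reacting atoms C2, O5, C8 and C3 form a ring of four atoms. The saddle point and the minima on both sides of it were optimised at B3LYP-D3(BJ)/def2-SVP; every other level is a single point on those geometries.

Now the open questions. How high is the climb at the geometry's own level? What do the other levels give for it? To keep the bookkeeping clear, what follows is electronic energy at B3LYP-D3(BJ)/def2-SVP in the gas phase wherever nothing else is named, with each barrier counted from the separated molecules.

On those structures the climb is a barrier in electronic energy above the separated molecules at B3LYP-D3(BJ)/def2-SVP in the gas phase that comes to 57.0 kcal/mol. Take away the dispersion term and keep the basis set, and you find a barrier in electronic energy above the separated molecules at B3LYP/def2-SVP//B3LYP-D3(BJ)/def2-SVP in the gas phase that comes to 63.4 kcal/mol. Stated from the other side, at B3LYP-D3(BJ)/def2-SVP, in electronic energy, the D3(BJ) dispersion term lowers the barrier, counted from the separated molecules, by 6.4 kcal/mol.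

Next come the two levels with the triple-zeta basis set. One of them yields a barrier in electronic energy above the separated molecules at M06-2X/def2-TZVP//B3LYP-D3(BJ)/def2-SVP in the gas phase that comes to 65.0 kcal/mol. As a shift, going from B3LYP-D3(BJ)/def2-SVP to M06-2X/def2-TZVP//B3LYP-D3(BJ)/def2-SVP, in electronic energy in the gas phase, raises the barrier, counted from the separated molecules, by 8.1 kcal/mol. For the remaining level the result is a barrier in electronic energy above the separated molecules at ωB97M-V/def2-TZVP//B3LYP-D3(BJ)/def2-SVP in the gas phase that comes to 61.5 kcal/mol. Here, going from B3LYP-D3(BJ)/def2-SVP to ωB97M-V/def2-TZVP//B3LYP-D3(BJ)/def2-SVP, in electronic energy in the gas phase, raises the barrier, counted from the separated molecules, by 4.5 kcal/mol.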